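`[Pd+:1]([c:5]1cc2c(n(C)c(c2)C(=O)N2C[C@@H](c3cc(CN(C)C)ccc3C2)C)cn1)(<-[P:6](C)(C)c1ccccc1)<-[OH:2][B-:4](O)([c:3]1sccc1)O`

Pd1-C5 and Pd1-P6 stay in place on both sides of this step. O2 also stays on both Pd1 and B4.

`[Pd+:1]([c:5]1cc2c(n(C)c(c2)C(=O)N2C[C@@H](c3cc(CN(C)C)ccc3C2)C)cn1)(<-[P:6](C)(C)c1ccccc1)<-[OH:2][B-:4](O)([c:3]1sccc1)O>>[Pd:1](<-[P:6](c1ccccc1)(C)C)([c:5]1cc2c(cn1)n(c(C(=O)N1C[C@@H](c3cc(CN(C)C)ccc3C1)C)c2)C)([c:3]1sccc1)<-[OH:2][B:4](O)O`

The drawing shows a transmetalation from boron to palladium. The phosphine is dimethylphenylphosphine, bound through P6. Both energies and geometries come from the neural network potential OrbMol v2.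

I read the drawing now. At C5 sits a six-membered ring with one nitrogen, fused to a five-membered ring with a methylated nitrogen. That five-membered ring carries an amide arm. The amide nitrogen lies in a second fused ring pair, with a methyl group on its stereocentre and a dimethylaminomethyl group on its benzene ring. None of this takes part in the change.

On B4 I count three oxygens and a thiophene ring, attached through C3, the carbon beside sulfur. O2 is the hydroxy oxygen that also reaches Pd1. The left side puts a plus on Pd1 and a minus on B4. On the right both marks are gone. The thiophene ring is the mover.

The drawing leaves questions. Does C3 touch Pd1 before the step begins? How far has it travelled at the transition state? What happens to boron on the way? Which atom faces which around Pd1?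

I start with the mover. At the start C3 is bound to B4 and already reaches the fourth site on Pd1. Pd1-C3 is 2.35 Å in the first minimum, 2.12 Å in the transition state and 2.05 Å in the second minimum. C3-B4 is 1.65 Å in the first minimum and 2.02 Å in the transition state. The bond Pd1-C3 is completed, and C3-B4 is lost.

I turn to boron. In the first minimum the sum of the three oxygen-boron-oxygen angles at B4 is 330°, at the saddle point 343°, in the second minimum 360°. B4-O2 passes from 1.53 Å in the first minimum to 1.48 Å at the transition state and to 1.40 Å in the second minimum.

Then I check the other contacts. Pd1-O2 goes from 2.15 Å in the first minimum to 2.16 Å at the transition state. In the first minimum Pd1-P6 is 2.23 Å, at the transition state 2.29 Å, in the second minimum 2.34 Å.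

I draw the square around the metal. Around Pd1, C3 faces P6 and O2 faces C5 in the transition structure. At the saddle point the angle P6-Pd1-C3 is 179°, in the second minimum 175°.

The potential imitates ωB97M-V in def2-TZVPD.

Now I want the energies.

Gas-phase electronic energy is meant, measured from the starting minimum.

The step takes a climb of 11.3 kcal/mol to the saddle point.

A single starting conformer underlies the barrier.

The end lies 4.8 kcal/mol below the start. The same saddle point sets a barrier of 16.1 kcal/mol for the way back.

No further arrangement of the groups round palladium was computed.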